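The first thought on seeing these two molecules would go to the azide chain and to the exocyclic double bond of the five-membered carbon ring. The step as drawn is `C=C[N:8]=[N+:9]=[N-:5].C1CC[C:2](=[CH2:7])C1>>C=C[N:8]1[N:9]=[N:5][C:2]2(CCCC2)[CH2:7]1`. As drawn, from left to right, this step is a 1,3-dipolar cycloaddition of an azide to an alkene. Partner A is `C=C[N:8]=[N+:9]=[N-:5]`, which bears N5, N8 and N9, and partner B is `[CH2:7]=[C:2]1CCCC1`, which bears C2 and C7. N8 carries the vinyl group, N5 is the free end of the azide chain, and C7 is the methylene end of the double bond. C2 is the ring carbon of that double bond, with two ring arms on it. In the product, N8-C7 and N5-C2 are new bonds, and a five-membered ring of N8, N9, N5, C2 and C7 shares C2 with the cyclopentane.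

The forecaster pictured both bonds forming in a single step. The forecaster reasoned that C2 would be the harder carbon to bond to, with its two alkyl arms. It argued that the vinyl group would get in the way at N8, but that the open methylene carbon C7 would make N8-C7 the easier bond. The forecaster expected N8-C7 to be the shorter of the two at the transition state, and it expected N5-C2 to trail as the longer one. Both distances should stay beyond those of finished bonds. The forecaster concluded that the transition state would be central, midway along the path. It reasoned that bending the linear azide and pyramidalising the alkene carbons would cost energy before the new bonds paid any of it back. It expected the alkyl groups to help the barrier only a little, and it thought their presence at C2 would cancel part of that help.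

Now to the calculation. The saddle point has a single imaginary frequency of 364i cm-1. The path has a single stage. Start at the methylene carbon, where the optimised structure has N8-C7 at 2.16 Å at the transition state. The forecast of 2.15 Å for N8-C7 is 0.01 Å shorter than the calculated value and counts as a hit. The finished ring has N8-C7 at 1.46 Å at the product end of the path. Across the ring, at the spiro carbon, the structure shows N5-C2 at 2.17 Å at the transition state. The forecast of 2.35 Å for N5-C2 is 0.18 Å longer than the calculated value. The finished ring has N5-C2 at 1.50 Å at the product end of the path. N8-C7 makes up 39% of the stretching of the two forming bonds in the imaginary mode, and N5-C2 makes up 61% of the stretching of the two forming bonds in the imaginary mode.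

By bond order is meant the Wiberg bond order in the IAO basis, by charge the IAO charge, at B3LYP-D3(BJ)/def2-SVP. At the saddle point the new links stand at N8-C7 with a bond order of 0.32 at the transition state and N5-C2 with a bond order of 0.34. The bonds already present in the two partners show N8-N9 with a bond order of 1.38, N9-N5 with a bond order of 2.09 and C7-C2 with a bond order of 1.54. How far along the way to the product is that? N8-C7 has covered 33% of the way to its product bond order, and N5-C2 has covered 35% of the way to its product bond order. The two forming bonds have made 34% of their change in bond order on average. The blind forecast that the transition state would be central does not hold: the saddle point is early.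

Next, the charge on each partner: partner B has given up 0.10 e of charge at the transition state, and partner A has taken up 0.10 e of charge at the transition state. The frontier orbitals of the separate partners offer two pairings, and the gap from the HOMO of partner A to the LUMO of partner B at B3LYP-D3(BJ)/def2-SVP, 6.9 eV, is larger than the gap from the HOMO of partner B to the LUMO of partner A at B3LYP-D3(BJ)/def2-SVP, 5.4 eV.

Now the energies: barriers are counted from the separated molecules; unless something else is named they are given in enthalpy, in the gas phase, at ωB97M-V/def2-TZVP//B3LYP-D3(BJ)/def2-SVP. Bringing each partner into shape has its price, and the electronic distortion energy of partner A at B3LYP-D3(BJ)/def2-SVP in the gas phase, 22.1 kcal/mol, is larger than that of partner B, 7.7 kcal/mol. Once shaped, the partners meet with an electronic interaction energy of -15.1 kcal/mol between the two distorted partners at the transition state at B3LYP-D3(BJ)/def2-SVP in the gas phase. For the whole step the calculation reports a reaction energy in enthalpy between the separate, relaxed molecules of the two sides at ωB97M-V/def2-TZVP//B3LYP-D3(BJ)/def2-SVP in the gas phase that comes to -31.5 kcal/mol. The climb in electronic energy comes out as a 14.8 kcal/mol barrier in electronic energy above the separated molecules at B3LYP-D3(BJ)/def2-SVP in the gas phase. The climb in enthalpy comes out as a 22.5 kcal/mol barrier in enthalpy above the separated molecules at ωB97M-V/def2-TZVP//B3LYP-D3(BJ)/def2-SVP in the gas phase. The blind forecast of 20.0 kcal/mol for the barrier in enthalpy above the separated molecules at ωB97M-V/def2-TZVP//B3LYP-D3(BJ)/def2-SVP in the gas phase lies 2.5 kcal/mol under the calculated value.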